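Start with the groups on the reacting atoms, and read them off this step: `CO[C:1](=[CH2:5])[CH2:8][S@@:3](C)=[O:4]>>CO[C:1]([CH2:5][O:4][S:3]C)=[CH2:8]`. On the left, C1 carries a methoxy group and stands in a double bond to the methylene end C5. Its other neighbour is the methylene C8, and C8 carries the sulfur S3. That sulfur holds a methyl group and the oxygen O4. What has to change? Compare the two sides. The C5-O4 bond forms and the C8-S3 bond breaks. C1-C8 rises to a double bond, while C5-C1 and S3-O4 each drop to a single bond. On the right, the methoxy group still sits on C1, and the methyl group still sits on S3, which now hangs on C5 through O4. As drawn, from left to right, this step is a [2,3]-sigmatropic rearrangement of an allylic sulfoxide or selenoxide (the Mislow-Evans type).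

At the saddle point, C5, C1, C8, S3 and O4 form a ring of five atoms. You have that saddle point and the minima on both sides as optimised at B3LYP-D3(BJ)/def2-SVP, and every other level you meet here is a single point on those geometries. Two questions stay open. How high is the barrier? And how far does that number differ from level to level? Unless something else is named, barriers are counted from the reactant at its lowest located minimum and given in electronic energy, in the gas phase, at B3LYP-D3(BJ)/def2-SVP. The calculation gives a barrier of 18.9 kcal/mol above the reactant at its lowest located minimum, in electronic energy at B3LYP-D3(BJ)/def2-SVP in the gas phase. And the step as a whole? It comes to a reaction energy of -8.4 kcal/mol between the reactant and the product, each at its lowest located minimum, in electronic energy at B3LYP-D3(BJ)/def2-SVP in the gas phase.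

Now for the single points, beginning with PBE0-D3(BJ)/def2-SVP. What do you find there? The saddle point stands at a barrier of 23.1 kcal/mol above the reactant at its lowest located minimum, in electronic energy at PBE0-D3(BJ)/def2-SVP//B3LYP-D3(BJ)/def2-SVP in the gas phase. Going from B3LYP-D3(BJ)/def2-SVP to PBE0-D3(BJ)/def2-SVP//B3LYP-D3(BJ)/def2-SVP, in electronic energy in the gas phase, raises the barrier, counted from the reactant at its lowest located minimum, by 4.2 kcal/mol. The step as a whole comes to a reaction energy of -6.9 kcal/mol between the reactant and the product, each at its lowest located minimum, in electronic energy at PBE0-D3(BJ)/def2-SVP//B3LYP-D3(BJ)/def2-SVP in the gas phase.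

One single point remains. What does the saddle point come to now? You get a barrier of 26.1 kcal/mol above the reactant at its lowest located minimum, in electronic energy at ωB97X-D/def2-SVP//B3LYP-D3(BJ)/def2-SVP in the gas phase. Going from B3LYP-D3(BJ)/def2-SVP to ωB97X-D/def2-SVP//B3LYP-D3(BJ)/def2-SVP, in electronic energy in the gas phase, raises the barrier, counted from the reactant at its lowest located minimum, by 7.2 kcal/mol. For the whole step, the single points yield a reaction energy of -9.4 kcal/mol between the reactant and the product, each at its lowest located minimum, in electronic energy at ωB97X-D/def2-SVP//B3LYP-D3(BJ)/def2-SVP in the gas phase. Outside that comparison, ωB97M-V/def2-TZVP, which benchmarks usually find more accurate, gives this step a barrier of 33.5 kcal/mol on the same geometries. For steps of this kind ωB97M-V/def2-TZVP puts the reaction energy about 11 kcal/mol higher than ωB97X-D/def2-SVP does, which would make it about +2 kcal/mol for this step. In electronic energy the step is therefore uphill, not downhill.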